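Let us put the two structures up, `O[NH:6][C:2](=[CH2:9])[CH:8]=[CH2:5]` on the left and `O[N@H+:6]1[CH2:5][CH-:8][C:2]1=[CH2:9]` on the right, and begin where the forecaster began. The forecaster pictured the lone pair on nitrogen reaching for the terminal alkene carbon, with the displaced electrons expected to end up on the neighbouring carbon and to spread toward the exocyclic methylene. The forecaster reasoned that closing so small a ring would be costly. It reasoned further that a product with separated formal charges and nothing around it to steady them should lie high above the neutral starting material. The forecaster thought that the hydroxyl group would make the nitrogen a poorer nucleophile, and that the lone pair would have to give up its conjugation with the diene. Since the charge separation was expected to develop only as the new bond neared completion, the forecaster concluded that the saddle point should look like the product, with the forming bond already pulled well in. From all of this it reasoned that the barrier would be very high.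

Now we read the drawing for ourselves. N6 carries the hydroxyl group and sits on C2; C2 bears the methylene C9 and is joined to C8, which is joined to C5. N6-C5 forms, so a ring of N6, C5, C8 and C2 closes. In the product N6 is drawn with a positive formal charge and C8 with a negative one.

We turn to the calculation, and we start with geometry. The optimised saddle point has a single imaginary frequency of 542i cm-1, and the path has a single stage. The new bond is what we ask about next: we find N6-C5 measuring 1.81 Å at the transition state, against N6-C5 measuring 1.52 Å at the product end of the path. On that distance, the blind forecast of 2.05 Å for N6-C5 at the transition state was 0.24 Å too long.

Before we talk about electrons we fix our terms: the charges are IAO charges and the bond orders are of Wiberg's kind, in the IAO basis, at B3LYP-D3(BJ)/def2-SVP. The saddle point shows an N6-C5 bond order of 0.63 at the transition state, and N6-C5 stands at 69% of its change in bond order. Around the carbon chain we read a C8-C5 bond order of 1.27, a C2-C8 bond order of 1.31 and a C2-C9 bond order of 1.61. For the nitrogen the charges are -0.19 e on N6 at the reactant end of the path and 0.00 e on N6 at the transition state. For the carbon it attacks they are -0.30 e on C5 at the reactant end of the path and -0.11 e on C5 at the transition state. Where along the path does the saddle point stand? The blind forecast that the transition state would be late holds: the saddle point is late.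

That leaves the energies, and here we need a convention: what follows is electronic energy at ωB97M-V/def2-TZVP on geometries from B3LYP-D3(BJ)/def2-SVP in the gas phase wherever nothing else is named, with each barrier counted from the minimum at the reactant end of the path. Between the two ends the computed structures give a 55.2 kcal/mol reaction energy in electronic energy between the minima at the two ends of the path at ωB97M-V/def2-TZVP//B3LYP-D3(BJ)/def2-SVP in the gas phase. For the climb itself we compare three functionals: on the geometries optimised at B3LYP-D3(BJ)/def2-SVP, the saddle point's and those of the minima on both sides, the barrier in electronic energy above the minimum at the reactant end of the path in the gas phase comes to 64.5 kcal/mol at B3LYP-D3(BJ)/def2-SVP, 66.7 kcal/mol at M06-2X/def2-TZVP and 65.5 kcal/mol at ωB97M-V/def2-TZVP. As to its height, the blind forecast of 48.0 kcal/mol for the barrier in electronic energy above the minimum at the reactant end of the path at ωB97M-V/def2-TZVP//B3LYP-D3(BJ)/def2-SVP in the gas phase was 17.5 kcal/mol too low.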